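In `c1ccc([C:7]#[N+:6][CH2-:1])cc1.C[C@@H](F)[CH:5]=[O:2]>>C[C@@H](F)[C@H:5]1[C:7](c2ccccc2)=[N:6][CH2:1][O:2]1`, a phenyl group sits on C7, and N6 links C7 to C1, a methylene carbon with no further substituent. N6 bears the formal positive charge and C1 the formal negative charge. C5 is an aldehyde carbon carrying one hydrogen, and next to it stands a stereocentre with a fluorine atom and a methyl group. As drawn, from left to right, this step is a 1,3-dipolar cycloaddition of a nitrile ylide to a carbonyl group. Partner A is `[CH2-:1][N+:6]#[C:7]c1ccccc1`, which bears C1, N6 and C7, and partner B is `C[C@@H](F)[CH:5]=[O:2]`, which bears O2 and C5. The drawn product contains a five-membered ring with one oxygen and one nitrogen atom. C7-C5 and C1-O2 are the new bonds, C5-O2 drops to a single bond, and N6-C7 drops to a double bond. Do both new bonds arise through one transition state, how far has each come there, and which partner gives electrons?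

The path runs in two stages through a single transition state, with no minimum between them. The optimised saddle point has lengths of 2.12 Å for C7-C5 and 2.41 Å for C1-O2 at the transition state. The product carries C7-C5 measuring 1.53 Å at the product end of the path and C1-O2 measuring 1.43 Å. How far has each bond come in bond order? Charges are IAO charges and bond orders are Wiberg bond orders in the IAO basis, at B3LYP-D3(BJ)/def2-SVP. The saddle point shows a C7-C5 bond order of 0.38 at the transition state and a C1-O2 bond order of 0.17. The same structure has a C5-O2 bond order of 1.59. C7-C5 has covered 32% of the way to its product bond order, and C1-O2 has covered 15% of the way to its product bond order. C7-C5 is further along than C1-O2 at the transition state. Along the path, this is an early transition state, and on average the two forming bonds stand at 24% of their change in bond order at the transition state.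

Which partner gives electrons? Partner A has given up 0.29 e of charge at the transition state, and partner B has taken up 0.29 e of charge at the transition state. Atom by atom, the reactant end has O2 with a charge of -0.42 e at the reactant end of the path, and the transition state has O2 with a charge of -0.51 e at the transition state. The same comparison for C1 sets C1 with a charge of -0.24 e at the reactant end of the path beside C1 with a charge of -0.13 e at the transition state. The frontier orbitals bear on the same question: the gap from the HOMO of partner B to the LUMO of partner A at B3LYP-D3(BJ)/def2-SVP, 5.8 eV, is larger than the gap from the HOMO of partner A to the LUMO of partner B at B3LYP-D3(BJ)/def2-SVP, 4.1 eV.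

What does it cost to bend each partner into shape? For the energies that come next, energies are given in electronic energy at ωB97M-V/def2-TZVP//B3LYP-D3(BJ)/def2-SVP in the gas phase and a barrier is counted from the separated molecules, unless something else is named. The electronic distortion energy of partner A at B3LYP-D3(BJ)/def2-SVP in the gas phase, 9.3 kcal/mol, and that of partner B, 8.4 kcal/mol, are about the same. Against this cost stands an electronic interaction energy of -25.9 kcal/mol between the two distorted partners at the transition state at B3LYP-D3(BJ)/def2-SVP in the gas phase.

How high is the barrier? The calculation gives a barrier that comes to -4.6 kcal/mol above the separated molecules, in electronic energy at ωB97M-V/def2-TZVP//B3LYP-D3(BJ)/def2-SVP in the gas phase. Beside it stands a barrier that comes to 2.3 kcal/mol above the complex of the two partners, in electronic energy at ωB97M-V/def2-TZVP//B3LYP-D3(BJ)/def2-SVP in the gas phase. The minus sign means that the saddle point lies below the separated molecules, which first bind to a complex 6.9 kcal/mol below them. Where does the step end? The step ends with a reaction energy of -65.1 kcal/mol between the separate, relaxed molecules of the two sides, in electronic energy at ωB97M-V/def2-TZVP//B3LYP-D3(BJ)/def2-SVP in the gas phase.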